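Start with me at the reactant end of the path, where the two molecules stand apart in the drawing and no bond has started to change: `COC(=O)[C:6]#[N+:2][S-:7].C[C:9](C)=[CH:5]CC#N>>COC(=O)[C:6]1=[N:2][S:7][C@@H:5](CC#N)[C:9]1(C)C`. Take the left-hand molecule, `COC(=O)[C:6]#[N+:2][S-:7]`. At one end of it you see a chain of three atoms: C6, N2 and S7. C6 carries the ester group and is triply bonded to N2. N2 bears a positive formal charge, and S7 bears a negative one. Now take the other molecule, `C[C:9](C)=[CH:5]CC#N`. Its double bond joins C9 to C5. C9 carries two methyl groups. C5 carries one hydrogen and a methylene group, and that methylene group leads on to the cyano group.

The step drawn here, read from left to right, is a 1,3-dipolar cycloaddition of a nitrile sulfide to an alkene.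

Now read across to the right-hand side of the arrow. You find two new bonds: C6-C9 is a new bond, and S7-C5 is a new bond. C9-C5 drops to a single bond. C6-N2 stands as a double bond on the right, where the left side has it triple. The molecule on the right holds a five-membered ring. Walk round that ring and you meet C6, N2, S7, C5 and C9, with the ester group still on C6, the two methyl groups still on C9, and the methylene group with its cyano end on C5. The formal charges of the left-hand molecule are gone from the drawing.

What is open is what happens between those two drawings, and you need two conventions to follow it. Here energies are given in electronic energy at B3LYP-D3(BJ)/def2-SVP in the gas phase, unless something else is named, and a barrier is counted from the complex of the two partners. Also, the bond orders are of Wiberg's kind, in the IAO basis. Along the path the bonds change in one stage.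

Where does the transition state lie? The transition state comes at 34% of the stretch of the path in which the bonds change. Look there at C6-C9 and S7-C5: in the calculation, 34% into the stretch of the path in which the bonds change, the electronic energy at B3LYP-D3(BJ)/def2-SVP in the gas phase stands at 14.3 kcal/mol above the complex of the two partners; C6-C9 is 2.27 Å long (bond order 0.28), S7-C5 is 2.72 Å long (0.26). How far have the bond changes come by then? Judged by how far the bond changes have come at the transition state, 28% on average (under 40% early, over 60% late), the transition state is early; the per cent of the stretch says where it lies on the way, which is another measure.

How high is the barrier? The calculation gives a barrier of 14.3 kcal/mol in electronic energy above the complex of the two partners at B3LYP-D3(BJ)/def2-SVP in the gas phase. Beside it stands a barrier of 16.5 kcal/mol in electronic energy above the complex of the two partners at ωB97M-V/def2-TZVP//B3LYP-D3(BJ)/def2-SVP in the gas phase.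

Now move on along the path and keep your eye on C6-C9 and S7-C5: 97% into the stretch of the path in which the bonds change, the electronic energy at B3LYP-D3(BJ)/def2-SVP in the gas phase stands at 22.1 kcal/mol below the complex of the two partners; C6-C9 is 1.59 Å long (bond order 0.93), S7-C5 is 2.14 Å long (0.86). At 97% of that stretch the path is not yet at its end: the energy there lies 13.1 kcal/mol above the minimum at the product end of the path. The step has a reaction energy in electronic energy between the minima at the two ends of the path at B3LYP-D3(BJ)/def2-SVP in the gas phase that comes to -35.2 kcal/mol. B3LYP-D3(BJ)/def2-SVP puts this step's reaction energy too high: on the same geometries ωB97M-V/def2-TZVP gives -47.7 kcal/mol.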